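`C=C/[CH:3]=[N+:7](/C)[CH2-:2].C[C:9](CC#N)=[CH2:6]`

The two bonds we have to make are C3-C9 and C2-C6, and we write the step on the board as `C=C/[CH:3]=[N+:7](/C)[CH2-:2].C[C:9](CC#N)=[CH2:6]>>C=C[C@H:3]1[N:7](C)[CH2:2][CH2:6][C@:9]1(C)CC#N`. No bond has to break outright: C3-N7 drops to a single bond, and so does C9-C6. The step drawn here, read from left to right, is a 1,3-dipolar cycloaddition of an azomethine ylide to an alkene.

Let us read the partners slowly. In `C=C/[CH:3]=[N+:7](/C)[CH2-:2]` the chain runs C2, N7, C3. C2 is a methylene end with a formal negative charge, N7 carries a methyl group and the formal positive charge, and C3 carries a vinyl group and one hydrogen. In `C[C:9](CC#N)=[CH2:6]` C6 is the terminal methylene of the alkene, and C9 carries a methyl group and a cyanomethyl group. C2 pairs with C6 and C3 pairs with C9, so the methylene end of one partner meets the methylene end of the other. No bond of the cyano group or of the vinyl group stands among those we have to make.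

Now the other side of the arrow. `C=C[C@H:3]1[N:7](C)[CH2:2][CH2:6][C@:9]1(C)CC#N` is a five-membered ring of N7, C2, C6, C9 and C3, with C9 a quaternary carbon next to C3, and C3 still carrying the vinyl group. The transition state on our board is the exo one, its reacting atoms forming a ring of five atoms.

Two conventions go up in the corner of the board. The level is B3LYP-D3(BJ)/def2-SVP in the gas phase, the energies are given in electronic energy and a barrier is counted from the complex of the two partners, unless something else is named. The charges are IAO charges and the bond orders are of Wiberg's kind, in the IAO basis.

Where on the way does the transition state lie? The transition state is reached at 30% of the stretch of the path in which the bonds change. And how high does it stand? The calculation gives a 5.8 kcal/mol barrier at B3LYP-D3(BJ)/def2-SVP in the gas phase, in electronic energy, above the complex of the two partners. Beside that stands an 8.6 kcal/mol barrier at ωB97M-V/def2-TZVP//B3LYP-D3(BJ)/def2-SVP in the gas phase, in electronic energy, above the complex of the two partners.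

How far have the bond changes come there? Judged by how far the bond changes have come at the transition state, 27% on average (under 40% early, over 60% late), the transition state is early; the per cent of the stretch says where it lies on the way, which is another measure.

Do C2-C6 and C3-C9 change together, or one after the other? Along the path C3-C9 lags behind C2-C6. C2-C6 is half changed at 38% of the stretch of the path in which the bonds change, and C3-C9 is half changed at 62% of that stretch. Along the path the bonds change in one stage.

Let us keep C3, C9, C2 and C6 in view as we walk along the path. Once 48% of the stretch of the path in which the bonds change lies behind, the electronic energy at B3LYP-D3(BJ)/def2-SVP in the gas phase has come to 0.3 kcal/mol above the complex of the two partners; C3-C9 measures 2.59 Å (bond order 0.36), C2-C6 measures 1.87 Å (0.72).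

Then we look once more at C3 and C9, where the ring closes. Once 97% of that stretch lies behind, the energy has come to -35.9 kcal/mol; C3-C9 measures 1.77 Å (bond order 0.85), C2-C6 measures 1.56 Å (0.98).

From the point at 97% of that stretch the energy has 15.0 kcal/mol yet to fall to the minimum at the product end of the path. Across the whole path we have a -50.9 kcal/mol reaction energy at B3LYP-D3(BJ)/def2-SVP in the gas phase, in electronic energy, between the minima at the two ends of the path. With the geometries unchanged, a better level, ωB97M-V/def2-TZVP, gives this step a reaction energy of -61.2 kcal/mol.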